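`C[C:7]#[N+:5][N-:2]c1ccccc1.CO[CH:3]=[CH2:6]`

Which end of the alkene bonds to which end of the other molecule when these two close a ring?

Put sharply, does C3, the carbon carrying the methoxy group, end up bonded to N2 or to C7? Let us begin by reading the two molecules slowly. One is `C[C:7]#[N+:5][N-:2]c1ccccc1`, with the atoms C7, N5 and N2 in a row, a methyl group on C7 and a phenyl ring on N2. N5 carries a formal positive charge and N2 a formal negative one. The other is `CO[CH:3]=[CH2:6]`, where C3 holds the methoxy group and C6 is the methylene end of the double bond.

Two pairings are open. One is `C[C:7]#[N+:5][N-:2]c1ccccc1.CO[CH:3]=[CH2:6]>>CO[C@@H:3]1[N:2](c2ccccc2)[N:5]=[C:7](C)[CH2:6]1`. There C7-C6 forms and N2-C3 forms, which puts the methoxy carbon on the nitrogen bearing the phenyl ring. This is the substituted carbon at nitrogen path. The other is `C[C:7]#[N+:5][N-:2]c1ccccc1.CO[CH:3]=[CH2:6]>>CO[C@@H:3]1[C:7](C)=[N:5][N:2](c2ccccc2)[CH2:6]1`. There C7-C3 forms and N2-C6 forms, and the methoxy carbon ends up bonded to C7. This is the substituted carbon at carbon path. Each product holds a ring of five atoms. In each, the alkene bond C3-C6 drops to a single bond, and C7-N5, drawn triple at the start, is drawn double at the end.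

Three questions stay open. What do the new bonds look like at each transition state? How high is each barrier above the same separated pair? And how do the two ring products compare in energy?

Take the substituted carbon at nitrogen path. Its reacting atoms form a ring of five atoms at the transition state, and the optimised structure has 2.32 Å for C7-C6 and 2.56 Å for N2-C3 at the transition state of the substituted carbon at nitrogen path. A distance needs a companion measure of progress, and for that, bond orders are Wiberg bond orders in the IAO basis, at B3LYP-D3(BJ)/def2-SVP. C7-C6 stands at 24% of its change in bond order at the transition state of the substituted carbon at nitrogen path, and N2-C3 stands at 14% of its change in bond order.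

Now turn to the substituted carbon at carbon path, with its own pair of new bonds. Its saddle point shows 2.22 Å for C7-C3 and 2.39 Å for N2-C6 at the transition state of the substituted carbon at carbon path. C7-C3 stands at 30% of its change in bond order, and N2-C6 stands at 24% of its change in bond order. Placing both saddle points along their paths, the transition state is early in both paths.

On to the energies. Both paths begin from the same two molecules, which gives their barriers a common zero. For what comes next, here the level is ωB97M-V/def2-TZVP//B3LYP-D3(BJ)/def2-SVP in the gas phase, energies are told in electronic energy and a barrier is measured from the separated molecules, save where something else is named. Setting the two paths side by side, going from the substituted carbon at nitrogen path to the substituted carbon at carbon path raises the barrier in electronic energy above the separated molecules at ωB97M-V/def2-TZVP//B3LYP-D3(BJ)/def2-SVP in the gas phase by 2.7 kcal/mol, from 6.8 kcal/mol to 9.5 kcal/mol. In the calculation, the substituted carbon at nitrogen path is favoured over the substituted carbon at carbon path, of the paths computed.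

Now the two ring products. The reaction energy in electronic energy between the separate, relaxed molecules of the two sides at ωB97M-V/def2-TZVP//B3LYP-D3(BJ)/def2-SVP in the gas phase on the substituted carbon at carbon path, -64.2 kcal/mol, is higher than that on the substituted carbon at nitrogen path, -70.2 kcal/mol.

One comparison remains, taken with the method behind the geometries: the barrier in electronic energy above the separated molecules at B3LYP-D3(BJ)/def2-SVP in the gas phase on the substituted carbon at nitrogen path, 2.7 kcal/mol, is lower than that on the substituted carbon at carbon path, 5.4 kcal/mol.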